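What could the forecaster see? The drawn structures, the list of bonds that change, the method and the medium. It saw no energy, no optimised geometry, no bond order. I start from the same place.

The reactant is `C/[CH:7]=[CH:3]\[CH2:1][O:4]/[CH:6]=[CH:8]/C#N`. I walk along the chain. C7 is doubly bonded to C3 and bears a methyl group. C3 is joined to the methylene carbon C1. C1 hangs on the ether oxygen O4. O4 is bonded to C6, and C6 is doubly bonded to C8. C8 bears the cyano group. That gives six atoms in a row, with C7 and C8 at the two ends.

The product is `C[C@H:7]([CH:3]=[CH2:1])[C@@H:8](C#N)[CH:6]=[O:4]`. I compare the two drawings. O4-C1 breaks. C8-C7 forms. C6-O4 rises to a double bond, and that makes the aldehyde. C1-C3 rises to a double bond, and that makes the terminal vinyl group. C8-C6 drops to a single bond. C3-C7 drops to a single bond. At the saddle point the reacting atoms form a ring of six atoms, in a chair shape.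

Now the reasoning from the drawings alone. The forecaster reasoned that the cyano group on C8 should polarise the vinyl ether part and bring the barrier down somewhat from that of the bare parent skeleton. It thought that the methyl group on C7 would take a pseudoaxial place in the chair and would give back part of that gain. The forecaster argued that the new carbonyl bond should pull the step toward the product, and it expected a central transition state with both bonds partly changed. It expected the forming carbon-carbon distance to be somewhat longer than the breaking carbon-oxygen distance. The forecaster also assumed that the cyano group would tighten the carbon-carbon side, so it guessed that distance a little below the parent's usual value.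

I go to the geometry. I take the forming bond. The optimised saddle point has C8-C7 measuring 2.47 Å at the transition state. The forecast of 2.15 Å for C8-C7 came out 0.32 Å too short.

I turn to the ether bond. It starts as O4-C1 measuring 1.44 Å at the reactant end of the path. On top of the path the calculation finds O4-C1 measuring 2.04 Å at the transition state. As to this length, the forecast of 1.95 Å for O4-C1 came out 0.09 Å too short, which counts as a hit.

Is this a true saddle point? The frequency analysis shows a single imaginary frequency of 346i cm-1. I accept it and move on.

How high is the climb? A convention comes ahead of any energy: energies are given in free energy (low modes after Grimme, 1 M) at ωB97M-V/def2-TZVP//B3LYP-D3(BJ)/def2-SVP in the gas phase, unless something else is named, and a barrier is counted from the minimum at the reactant end of the path. With that fixed, the rearrangement has a barrier of 30.8 kcal/mol in free energy (low modes after Grimme, 1 M) above the minimum at the reactant end of the path at ωB97M-V/def2-TZVP//B3LYP-D3(BJ)/def2-SVP in the gas phase. On the height, the blind forecast of 27.0 kcal/mol for the barrier in free energy (low modes after Grimme, 1 M) above the minimum at the reactant end of the path at ωB97M-V/def2-TZVP//B3LYP-D3(BJ)/def2-SVP in the gas phase came out 3.8 kcal/mol too low.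

One more energy, to close the profile. Across the whole step the computed result is a reaction energy of -10.3 kcal/mol in free energy (low modes after Grimme, 1 M) between the minima at the two ends of the path at ωB97M-V/def2-TZVP//B3LYP-D3(BJ)/def2-SVP in the gas phase.

How far have the bonds come at the top? I need a yardstick: bond orders are Wiberg bond orders in the IAO basis and charges are IAO charges, at B3LYP-D3(BJ)/def2-SVP. I check each of the two bonds. C8-C7 stands at 26% of its change in bond order at the transition state. O4-C1 stands at 64% of its change in bond order. I ask for the mean of the two. On average the two forming and breaking bonds stand at 45% of their change in bond order. That brings me to where the saddle point stands along the path: the blind forecast that the transition state would be central holds: this is a central transition state.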